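Which bonds change in the step `O=[c:2]1[o:4][c:5](-c2ccccc2)[n:3][n:7]1-c1ccoc1>>O=[C:2]=[O:4].c1ccc([C:5]#[N+:3][N-:7]c2ccoc2)cc1`, and how high is its barrier?

The bonds to be broken are C5-O4 and N7-C2. The bonds to be made are multiple bonds between atoms that are already joined in the reactant: C2-O4 and C5-N3. As drawn, from left to right, this step is a loss of carbon dioxide from a 1,3,4-oxadiazol-2(3H)-one to a nitrile imine.

The reactant `O=[c:2]1[o:4][c:5](-c2ccccc2)[n:3][n:7]1-c1ccoc1` has a five-membered ring of C2, O4, C5, N3 and N7. C2 is the carbonyl carbon: it carries an oxygen outside the ring and is bonded to O4 and N7 within it. C5 stands between O4 and N3 and carries a phenyl group. N7 stands between N3 and C2 and carries a furan ring, attached through a carbon that is not adjacent to the furan oxygen. N3 has no substituent and is bonded only to C5 and N7. Written with localised bonds, the ring has its double bond between C5 and N3, and the reactant has no formal charges.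

C5-O4 and N7-C2 break, which opens the ring at two places and divides it into two molecules. C2-O4 rises to a double bond, and C2 bears two double bonds to oxygen in the carbon dioxide `O=C=O`. In `[C:5](#[N+:3][N-:7]c1ccoc1)c1ccccc1`, C5 bears the phenyl group and a triple bond to N3. N3 has a formal positive charge, and N7 has a formal negative charge and keeps the furan ring. N3-N7 is drawn as a single bond on both sides of the arrow.

Barriers from the reactant at its lowest located minimum, in electronic energy, in the gas phase, on geometries optimised at B3LYP-D3(BJ)/def2-SVP. 0.0 kcal/mol: by so much this step's barrier moves from B3LYP/def2-SVP, 53.2 kcal/mol, to B3LYP-D3(BJ)/def2-SVP, 53.2 kcal/mol. In its class, 35 steps computed alike, the same change comes to +0.1 kcal/mol in the median and to between -0.1 kcal/mol and +0.2 kcal/mol in eight of ten: this step lies inside that span. Between B3LYP/def2-SVP and B3LYP-D3(BJ)/def2-SVP the class's median move is small, +0.1 kcal/mol: on a next step of this class computed alike it is the allowance that counts: 0.2 kcal/mol around the barrier at B3LYP/def2-SVP with the median added, as in eight of ten or more of these steps. For this step the sum is 53.3 kcal/mol and the barrier at B3LYP-D3(BJ)/def2-SVP 53.2 kcal/mol: 0.1 kcal/mol apart, within the allowance. On the same geometries the more reliable ωB97M-V/def2-TZVP gives this step a barrier of 60.3 kcal/mol.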